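The bonds to be made and broken stand in the drawing `COC(OC)[C:2](=[O:9])[C:5]1([O-:3])CC[CH2:7]1>>COC(OC)[C@:2]1([O-:9])[C:5](=[O:3])CC[CH2:7]1`: C7-C2 forms and C5-C7 breaks. Two further changes go with them: O3-C5 rises to a double bond and C2-O9 drops to a single bond. C7 thus passes from C5 to C2, while C2 keeps the carbon with the two methoxy groups on both sides of the arrow. The ring as drawn has four carbon atoms in the reactant and five in the product. The negative charge stands on O3 on the left and on O9 on the right. As drawn, from left to right, this step is an alpha-ketol rearrangement of an alkoxide, a carbon group passing from the carbinol carbon to the carbonyl carbon.

What has to be known next? How high is the saddle point between these two ends, and what exactly does that height count? A barrier is a difference, so a sceptic asks for its terms: which kind of energy, counted from which structure, at which level, in which medium? And does the number stay put when one of these changes?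

Those terms come first: here the level is ωB97M-V/def2-TZVP//B3LYP-D3(BJ)/ma-def2-SVP (with p functions on hydrogen) in a conductor-like polarizable continuum model of water, energies are told in electronic energy and a barrier is measured from the reactant at its lowest located minimum, save where something else is named; the geometries were optimised in that medium too. The saddle point of this step stands at a 12.6 kcal/mol barrier in electronic energy above the reactant at its lowest located minimum at ωB97M-V/def2-TZVP//B3LYP-D3(BJ)/ma-def2-SVP (with p functions on hydrogen) in a conductor-like polarizable continuum model of water.

Is that the number to quote? Zero-point energy is the energy of vibration that a molecule keeps even at absolute zero. With that term included, the saddle point stands at an 11.4 kcal/mol barrier in electronic energy with zero-point energy above the reactant at its lowest located minimum at ωB97M-V/def2-TZVP//B3LYP-D3(BJ)/ma-def2-SVP (with p functions on hydrogen) in a conductor-like polarizable continuum model of water. What height does enthalpy give? The calculation finds an 11.3 kcal/mol barrier in enthalpy above the reactant at its lowest located minimum at ωB97M-V/def2-TZVP//B3LYP-D3(BJ)/ma-def2-SVP (with p functions on hydrogen) in a conductor-like polarizable continuum model of water. And free energy, with every mode treated as harmonic? Here the answer is an 11.3 kcal/mol barrier in free energy (harmonic, 1 atm) above the reactant at its lowest located minimum at ωB97M-V/def2-TZVP//B3LYP-D3(BJ)/ma-def2-SVP (with p functions on hydrogen) in a conductor-like polarizable continuum model of water. What happens when the low modes get their own treatment? That route yields an 11.4 kcal/mol barrier in free energy (low modes after Grimme, 1 atm) above the reactant at its lowest located minimum at ωB97M-V/def2-TZVP//B3LYP-D3(BJ)/ma-def2-SVP (with p functions on hydrogen) in a conductor-like polarizable continuum model of water. The standard state remains open. On a molar footing, the harmonic route gives an 11.3 kcal/mol barrier in free energy (harmonic, 1 M) above the reactant at its lowest located minimum at ωB97M-V/def2-TZVP//B3LYP-D3(BJ)/ma-def2-SVP (with p functions on hydrogen) in a conductor-like polarizable continuum model of water. The route with the treated low modes gives an 11.4 kcal/mol barrier in free energy (low modes after Grimme, 1 M) above the reactant at its lowest located minimum at ωB97M-V/def2-TZVP//B3LYP-D3(BJ)/ma-def2-SVP (with p functions on hydrogen) in a conductor-like polarizable continuum model of water.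

So far the level of theory has stayed fixed. Is the height tied to it? Keeping the structures of the saddle point and of the minima on both sides as B3LYP-D3(BJ)/ma-def2-SVP (with p functions on hydrogen) gave them, the barrier in electronic energy above the reactant at its lowest located minimum in a conductor-like polarizable continuum model of water is 10.4 kcal/mol at B3LYP-D3(BJ)/ma-def2-SVP (with p functions on hydrogen), 9.5 kcal/mol at B3LYP-D3(BJ)/def2-TZVP, 11.4 kcal/mol at M06-2X/def2-TZVP, 13.0 kcal/mol at ωB97X-D/def2-TZVP and 12.6 kcal/mol at ωB97M-V/def2-TZVP.

One term of the barrier remains: the medium. How much of the height comes with the surrounding continuum? The barrier, counted from the reactant at its lowest located minimum, rises by 4.7 kcal/mol on the way from the gas phase into a conductor-like polarizable continuum model of dichloromethane, at B3LYP-D3(BJ)/ma-def2-SVP (with p functions on hydrogen), both on the geometries optimised in a conductor-like polarizable continuum model of water, in electronic energy. The barrier, counted from the reactant at its lowest located minimum, rises by 5.3 kcal/mol on the way from the gas phase into a conductor-like polarizable continuum model of acetonitrile, at B3LYP-D3(BJ)/ma-def2-SVP (with p functions on hydrogen), both on the geometries optimised in a conductor-like polarizable continuum model of water, in electronic energy. The barrier, counted from the reactant at its lowest located minimum, rises by 5.4 kcal/mol on the way from the gas phase into a conductor-like polarizable continuum model of water, at B3LYP-D3(BJ)/ma-def2-SVP (with p functions on hydrogen), both on the geometries optimised in a conductor-like polarizable continuum model of water, in electronic energy.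

Where does the step lead once the saddle point is passed? The step has a reaction energy that comes to -20.4 kcal/mol in electronic energy between the minima at the two ends of the path at B3LYP-D3(BJ)/ma-def2-SVP (with p functions on hydrogen) in a conductor-like polarizable continuum model of water. The calculation ends on a reaction energy that comes to -20.9 kcal/mol in electronic energy between the minima at the two ends of the path at ωB97M-V/def2-TZVP//B3LYP-D3(BJ)/ma-def2-SVP (with p functions on hydrogen) in a conductor-like polarizable continuum model of water.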